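Two bonds have to be made in `CC[N+:6](=[CH2:4])[O-:7].C[C:9](C(F)(F)F)=[CH2:8]>>CC[N:6]1[CH2:4][CH2:8][C@:9](C)(C(F)(F)F)[O:7]1`: C4-C8 and O7-C9. What gives way is one double bond in each molecule: C4-N6 drops to a single bond, and C8-C9 drops to a single bond. C4 and O7 are the two ends of a three-atom unit joined through N6, which also carries the ethyl group. C8 is the methylene end of the alkene, and C9 bears the methyl and trifluoromethyl groups. The formal charges drawn on N6 and O7 are absent from the product, in which N6, C4, C8, C9 and O7 make up a five-membered ring. As drawn, from left to right, this step is a 1,3-dipolar cycloaddition of a nitrone to an alkene.

The saddle point and the minima on both sides were optimised at B3LYP-D3(BJ)/def2-SVP. At the saddle point the reacting atoms form a ring of five atoms, and the shape is endo. Every other level here is a single point on those structures. How high is the barrier of this one saddle point at each level, what reaction energy does each level assign, and how far does each barrier lie from the number at the geometry's own level?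

Energies are given in electronic energy at B3LYP-D3(BJ)/def2-SVP in the gas phase and a barrier is counted from the separated molecules, unless something else is named. On that footing the step has a barrier of 6.0 kcal/mol above the separated molecules, in electronic energy at B3LYP-D3(BJ)/def2-SVP in the gas phase. A first single point assigns it a barrier of 9.8 kcal/mol above the separated molecules, in electronic energy at PBE0-D3(BJ)/def2-TZVP//B3LYP-D3(BJ)/def2-SVP in the gas phase. The remaining two levels share a functional and differ in basis set. One of them assigns the step a barrier of 8.2 kcal/mol above the separated molecules, in electronic energy at ωB97X-D/def2-SVP//B3LYP-D3(BJ)/def2-SVP in the gas phase. The other assigns it a barrier of 11.6 kcal/mol above the separated molecules, in electronic energy at ωB97X-D/6-311+G(d,p)//B3LYP-D3(BJ)/def2-SVP in the gas phase.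

Now the other end of the path, with the closed ring set against the two reactants. The optimisation level yields a reaction energy that comes to -33.9 kcal/mol between the separate, relaxed molecules of the two sides, in electronic energy at B3LYP-D3(BJ)/def2-SVP in the gas phase. The first single point yields a reaction energy that comes to -34.4 kcal/mol between the separate, relaxed molecules of the two sides, in electronic energy at PBE0-D3(BJ)/def2-TZVP//B3LYP-D3(BJ)/def2-SVP in the gas phase. Next comes a reaction energy that comes to -40.6 kcal/mol between the separate, relaxed molecules of the two sides, in electronic energy at ωB97X-D/def2-SVP//B3LYP-D3(BJ)/def2-SVP in the gas phase, and the remaining level has a reaction energy that comes to -34.8 kcal/mol between the separate, relaxed molecules of the two sides, in electronic energy at ωB97X-D/6-311+G(d,p)//B3LYP-D3(BJ)/def2-SVP in the gas phase.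

What separates each barrier from the one at the optimisation level? Taking the levels in the same sequence, with B3LYP-D3(BJ)/def2-SVP as the reference, PBE0-D3(BJ)/def2-TZVP//B3LYP-D3(BJ)/def2-SVP gives a barrier, counted from the separated molecules, that is 3.8 kcal/mol higher, in electronic energy in the gas phase. For the next level, with B3LYP-D3(BJ)/def2-SVP as the reference, ωB97X-D/def2-SVP//B3LYP-D3(BJ)/def2-SVP gives a barrier, counted from the separated molecules, that is 2.2 kcal/mol higher, in electronic energy in the gas phase. Last comes the remaining level: with B3LYP-D3(BJ)/def2-SVP as the reference, ωB97X-D/6-311+G(d,p)//B3LYP-D3(BJ)/def2-SVP gives a barrier, counted from the separated molecules, that is 5.6 kcal/mol higher, in electronic energy in the gas phase. Endo and exo go by the alkene's methyl group here, and not by its trifluoromethyl group.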